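What bonds change in the step `c12c(nc(n1Cc1ccccc1)Nc1ccc(Cl)cc1)[n:5]ccc2.C[CH2:2][Br:6]>>n1(c2ccc[n+:5]([CH2:2]C)c2nc1Nc1ccc(Cl)cc1)Cc1ccccc1.[Br-:6]`, and how high is its barrier?

N5-C2 forms and C2-Br6 breaks. As drawn, the step is an SN2 attack on an alkyl halide by a pyridine-type nitrogen. The drawing gives the surroundings of the reacting atoms. N5 is the nitrogen of the six-membered ring in the fused bicycle, and it carries no hydrogen. Its neighbours are a ring carbon bearing hydrogen and a fusion carbon. That fusion carbon bears the nitrogen of the five-membered ring that has no benzyl group. The benzyl group stands on the other nitrogen of that ring, which is attached to the second fusion carbon. The carbon between these two nitrogens carries an amino nitrogen with one hydrogen and a chlorophenyl ring. C2 is a methylene carbon bearing a methyl group and Br6. In the product, N5 bears the ethyl group and a formal positive charge, and Br6 is a bromide anion.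

How long are the two bonds at the saddle point, how far has each changed, and which partner gives up electrons? The bromoethane has C2-Br6 of length 1.96 Å at the reactant end of the path. The cation carries an N5-C2 separation of 1.47 Å at the end of the path. Between these two pictures stands a structure with lengths of 1.93 Å for N5-C2 and 2.56 Å for C2-Br6 at the saddle point. In what comes next, bond orders (Wiberg) and charges come from GFN2-xTB. The same structure has an N5-C2 bond order of 0.39 in the transition state and a C2-Br6 bond order of 0.48. As for the electrons, the substrate has given up charge at the transition state, and the bromoethane has taken up charge at the transition state.

How high is the step? For its height, gas-phase electronic energy is meant, measured from the complex of the two partners, except where stated. The neural network potential OrbMol v2 gave both geometries and energies. The step comes out with a barrier of 32.6 kcal/mol. The barrier belongs to a single initial conformer. The potential imitates ωB97M-V/def2-TZVPD.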